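`[Cl:8][C:1][Cl:6].Fc1cccc([C:3]#[C:2]C(F)(F)F)c1`

Two bonds have to be made in this step, C1-C3 and C1-C2, and both end on the same carbon: `[Cl:8][C:1][Cl:6].Fc1cccc([C:3]#[C:2]C(F)(F)F)c1>>Fc1cccc([C:3]2=[C:2](C(F)(F)F)[C@:1]2([Cl:8])[Cl:6])c1`. C1 carries the chlorine atoms Cl6 and Cl8. C2 bears the trifluoromethyl group, and C3 bears the fluorinated benzene ring. No bond is drawn as breaking. C3-C2 is drawn triple on the left and double on the right. The product holds a three-membered ring.

The step drawn here, read from left to right, is an addition of a singlet carbene to an alkyne (a cyclopropene forms).

How high is the barrier of this step, and is that height one number or several? Which kind of energy is being quoted, and from which starting point is it counted?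

The level is ωB97M-V/def2-TZVP//B3LYP-D3(BJ)/def2-SVP in the gas phase and the energies are given in electronic energy, unless something else is named; a barrier is counted from the separated molecules. On that convention the calculation gives a 5.1 kcal/mol barrier in electronic energy above the separated molecules at ωB97M-V/def2-TZVP//B3LYP-D3(BJ)/def2-SVP in the gas phase.

What happens to this height as further terms join the bare electronic energy? Zero-point energy is the energy of vibration that a molecule keeps even in its lowest vibrational state. With this term the step has a 5.6 kcal/mol barrier in electronic energy with zero-point energy above the separated molecules at ωB97M-V/def2-TZVP//B3LYP-D3(BJ)/def2-SVP in the gas phase. Going from electronic energy to electronic energy with zero-point energy at B3LYP-D3(BJ)/def2-SVP in the gas phase moves the barrier, counted from the separated molecules, by 0.5 kcal/mol, which counts as about the same.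

What about enthalpy? Here the saddle point stands at a 5.5 kcal/mol barrier in enthalpy above the separated molecules at ωB97M-V/def2-TZVP//B3LYP-D3(BJ)/def2-SVP in the gas phase. Going from electronic energy to enthalpy at B3LYP-D3(BJ)/def2-SVP in the gas phase moves the barrier, counted from the separated molecules, by 0.4 kcal/mol, which counts as about the same.

The harmonic treatment gives a 16.9 kcal/mol barrier in free energy (harmonic, 1 atm) above the separated molecules at ωB97M-V/def2-TZVP//B3LYP-D3(BJ)/def2-SVP in the gas phase. Going from electronic energy to free energy (harmonic, 1 atm) at B3LYP-D3(BJ)/def2-SVP in the gas phase raises the barrier, counted from the separated molecules, by 11.8 kcal/mol.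

Does the treatment of the low modes change this figure? Grimme's treatment gives an 18.2 kcal/mol barrier in free energy (low modes after Grimme, 1 atm) above the separated molecules at ωB97M-V/def2-TZVP//B3LYP-D3(BJ)/def2-SVP in the gas phase. Going from electronic energy to free energy (low modes after Grimme, 1 atm) at B3LYP-D3(BJ)/def2-SVP in the gas phase raises the barrier, counted from the separated molecules, by 13.1 kcal/mol.

The standard state is the remaining thing to vary. With harmonic vibrations the step then has a 15.0 kcal/mol barrier in free energy (harmonic, 1 M) above the separated molecules at ωB97M-V/def2-TZVP//B3LYP-D3(BJ)/def2-SVP in the gas phase. With the low modes after Grimme it has a 16.3 kcal/mol barrier in free energy (low modes after Grimme, 1 M) above the separated molecules at ωB97M-V/def2-TZVP//B3LYP-D3(BJ)/def2-SVP in the gas phase.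

From where is the barrier counted? For two partners there are two starting points. Taken from the complex, the calculation yields a 9.3 kcal/mol barrier in electronic energy above the complex of the two partners at ωB97M-V/def2-TZVP//B3LYP-D3(BJ)/def2-SVP in the gas phase. In enthalpy the same saddle point stands at an 8.5 kcal/mol barrier in enthalpy above the complex of the two partners at ωB97M-V/def2-TZVP//B3LYP-D3(BJ)/def2-SVP in the gas phase. The harmonic free energy gives an 11.7 kcal/mol barrier in free energy (harmonic, 1 M) above the complex of the two partners at ωB97M-V/def2-TZVP//B3LYP-D3(BJ)/def2-SVP in the gas phase. Grimme's treatment gives a 10.5 kcal/mol barrier in free energy (low modes after Grimme, 1 M) above the complex of the two partners at ωB97M-V/def2-TZVP//B3LYP-D3(BJ)/def2-SVP in the gas phase.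

How far apart do the two zeros lie? Counted from the complex of the two partners the barrier in electronic energy at B3LYP-D3(BJ)/def2-SVP in the gas phase is 6.2 kcal/mol higher than counted from the separated molecules. Keep basis-set superposition in mind: with a double-zeta basis, partners that sit close use each other's basis functions, so the complex and the saddle point both come out a few kcal/mol too low relative to the separated molecules.

Where does the step lead? The path has a reaction energy of -67.9 kcal/mol in electronic energy between the minima at the two ends of the path at B3LYP-D3(BJ)/def2-SVP in the gas phase. The step shows a reaction energy of -64.7 kcal/mol in electronic energy between the minima at the two ends of the path at ωB97M-V/def2-TZVP//B3LYP-D3(BJ)/def2-SVP in the gas phase.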